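Look with me at the two molecules of this step, and at the groups that sit on their reacting atoms: `C[CH:4]=[O:9].C=[C:1](C)[C:7](C)(O)[OH:3]>>C[C:7](O)=[O:3].C=[C:1](C)[CH:4](C)[OH:9]`. A carbon-carbon bond forms, a hydrogen-oxygen bond forms, a carbon-carbon bond breaks, a hydrogen-oxygen bond breaks, a carbon-oxygen single bond becomes a double bond and a carbon-oxygen double bond becomes a single bond: this pattern the step shares with the other members of its class, steps that start from two molecules, all from a public data set, all recomputed alike. The class takes in which changing bonds share an atom and leaves out all else in a structure; in size the members go up to 10 non-hydrogen atoms.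

Start with the partner on the left, and you have acetaldehyde. What does C4 carry? A methyl group, a hydrogen and its double bond to O9, the carbonyl oxygen, which bears nothing further. Now turn to the second molecule, where C7 has four single bonds: to a methyl group, to an unlabelled hydroxyl group, to O3 and to C1. O3 is the oxygen of a second hydroxyl group on that same carbon, and the hydrogen it bears is H3. And C1? It is an alkene carbon, with a double bond to a methylene end, a methyl group and the single bond to C7.

Which bonds have to change? The C7-C1 bond breaks and C1-C4 is a new bond, which hands the alkene carbon from one partner to the other. The O3-H3 bond breaks and H3-O9 is a new bond, which carries the hydrogen from one oxygen to the other. C7-O3 rises to a double bond, and C4-O9 drops to a single bond. At the saddle point the reacting atoms form a ring of six atoms: C1, C7, O3, H3, O9 and C4. What comes out? Acetic acid, with C7 now a carboxyl carbon, and an unsaturated alcohol in which C4 now bears C1 and the hydroxyl group of O9 and the former H3.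

Both barriers are electronic energies in the gas phase, counted from the separated molecules, on geometries from B3LYP-D3(BJ)/def2-SVP. At B3LYP-D3(BJ)/def2-SVP this step's barrier is 35.3 kcal/mol, at ωB97M-V/def2-TZVP 45.6 kcal/mol: a move by +10.3 kcal/mol. In its class, 119 steps computed alike, the same change comes to +9.9 kcal/mol in the median and to between +7.4 kcal/mol and +12.7 kcal/mol in eight of ten: this step lies inside that span. For a next step of this class computed alike, add the class's median to its barrier at B3LYP-D3(BJ)/def2-SVP and allow 2.8 kcal/mol either way for the barrier at ωB97M-V/def2-TZVP: eight of ten or more of the counted steps lay inside. Taken as it is, this step's barrier at B3LYP-D3(BJ)/def2-SVP misses the one at ωB97M-V/def2-TZVP by 10.3 kcal/mol; once the median is added the distance is 0.4 kcal/mol (the sum: 45.2 kcal/mol): within the allowance. This step is one of the 119 steps counted.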